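Start with the groups on the reacting carbons, as drawn: `O=[C:1]1[CH:3]=[CH:6][C@@:7]1(F)c1cccnc1>>O=[C:1]=[CH:3]/[CH:6]=[C:7](/F)c1cccnc1`. On the left, C7 carries a fluorine and a pyridyl ring, C1 carries the carbonyl oxygen, and C3 and C6 each carry one hydrogen. The ring on the left has four atoms. C1 sits between C3 and C7, so the carbonyl carbon has the carbon with the fluorine as one of its neighbours. Now read the right-hand side. The ring is gone, and you see an open chain. At one end stands C1, bonded by double bonds to oxygen and to C3. At the other end stands C7, which still holds its fluorine and its pyridyl ring. C3 and C6 keep one hydrogen each.

Which bonds must change to get from the left side to the right? C1-C7 breaks. C1-C3 rises to a double bond. C6-C7 rises to a double bond. C3-C6 drops to a single bond. The pyridyl ring stands outside all of this, and so does the bond to fluorine. As drawn, from left to right, this step is an electrocyclic ring opening of a cyclobutenone to a vinylketene.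

What would you expect from the structures alone? The forecaster reasoned that nothing here pointed to an intermediate or a hidden second phase, so the path should run smoothly in a single stage. And how high should the barrier be? The forecaster reasoned from the parent cyclobutenone and judged its opening moderately demanding. It reasoned that fluorine on C7 should rotate outward and ease the climb. It expected the pyridyl ring to begin conjugating with the forming C6-C7 double bond. The forecaster concluded that the barrier would lie below that of the parent. And where should the transition state sit? The forecaster pictured the C1-C7 bond there as considerably stretched but not fully broken, and it concluded that the transition state would be central.

So you have three questions to carry along: how high is the pass, where does it lie, and in how many stages does the path run? Let us walk from the reactant end and see. As a convention for what follows, energies are given in electronic energy at B3LYP-D3(BJ)/def2-SVP in the gas phase, unless something else is named, and a barrier is counted from the minimum at the reactant end of the path. Likewise, by bond order is meant the Wiberg bond order in the IAO basis, by charge the IAO charge.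

Which bond do you keep your eye on? C1-C7, the one that breaks. At 2% of the stretch of the path in which the bonds change the electronic energy at B3LYP-D3(BJ)/def2-SVP in the gas phase is 4.2 kcal/mol above the minimum at the reactant end of the path, with C1-C7 at 1.66 Å (bond order 0.81).

Now for the top of the pass. How high is it? The calculation gives a barrier in electronic energy above the minimum at the reactant end of the path at B3LYP-D3(BJ)/def2-SVP in the gas phase that comes to 21.9 kcal/mol. Next to it stands a barrier in electronic energy above the minimum at the reactant end of the path at ωB97M-V/def2-TZVP//B3LYP-D3(BJ)/def2-SVP in the gas phase that comes to 26.7 kcal/mol. As for the height, the blind forecast of 25.0 kcal/mol for the barrier in electronic energy above the minimum at the reactant end of the path at B3LYP-D3(BJ)/def2-SVP in the gas phase was 3.1 kcal/mol too high.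

Where does the pass lie on the way across? The transition state lies at 64% of the stretch of the path in which the bonds change. And the bond you are watching? C1-C7 is half changed at 57% of that stretch. The blind forecast that the transition state would be central does not hold: judged by how far the bond changes have come, the transition state is late.

Now look beyond the saddle point, at that same bond once more. At 95% of the stretch of the path in which the bonds change the electronic energy at B3LYP-D3(BJ)/def2-SVP in the gas phase is 12.4 kcal/mol above the minimum at the reactant end of the path, with C1-C7 at 2.43 Å (bond order 0.11). At 95% of that stretch the path is not yet at its end: the energy there lies 20.4 kcal/mol above the minimum at the product end of the path. The step comes out with a reaction energy in electronic energy between the minima at the two ends of the path at B3LYP-D3(BJ)/def2-SVP in the gas phase that comes to -8.0 kcal/mol. The blind forecast that the path would run in one stage holds: along the path the bonds change in one stage.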